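`C[CH:4]=[C:7]=O.FC[CH:6]=[O:3]`

I start with what is drawn. C4 carries a methyl group and one hydrogen. C4 is double-bonded to C7, and C7 carries a terminal oxygen. This partner is a ketene, `C[CH:4]=[C:7]=O`. The other partner is an aldehyde, `[O:3]=[CH:6]CF`. Its C6 carries one hydrogen and a fluoromethyl group, and C6 is double-bonded to O3. The product, `C[C@H]1C(=O)O[C@H]1CF`, is drawn with a four-membered ring.

Now I list what must change. C4-C6 forms. C7-O3 forms. That makes two new bonds. C4-C7 drops to a single bond. C6-O3 drops to a single bond. The methyl group stays on C4, and the fluoromethyl group stays on C6. The terminal oxygen stays on C7. I commit to that list.

Next comes a forecast made from the structures alone. The forecaster reasoned that O3 would attack C7, the central carbon of the ketene. The forecaster judged C7 the most electron-poor site since it carries the cumulated carbonyl. It expected C7-O3 to develop first, and it expected C4-C6 to close after the saddle. The forecaster reasoned that C4-C6 would lag because the two fragments would have to twist into the ring. The forecaster argued that the fluoromethyl group would weaken the first contact and push the barrier up. It expected a hard thermal step from the complex. The forecaster expected a central transition state overall. The forecaster concluded that a rotation on the descent would give a path in two stages.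

I turn to the calculation and fix my terms. What follows is electronic energy at B3LYP-D3(BJ)/def2-SVP in the gas phase wherever nothing else is named, with each barrier counted from the complex of the two partners. Bond orders are Wiberg bond orders in the IAO basis.

Now I walk the path from the reactant end. My first stop is on the climb, and I look at the two new bonds there. At 26% of the stretch of the path in which the bonds change the electronic energy at B3LYP-D3(BJ)/def2-SVP in the gas phase is 23.6 kcal/mol above the complex of the two partners, with C4-C6 at 2.26 Å (bond order 0.22), C7-O3 at 2.04 Å (0.21).

Where is the top? The transition state lies at 34% of the stretch of the path in which the bonds change. The blind forecast that the transition state would be central does not hold: judged by how far the bond changes have come, the transition state is early.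

How high is the top? The calculation arrives at a barrier in electronic energy above the complex of the two partners at B3LYP-D3(BJ)/def2-SVP in the gas phase that comes to 25.0 kcal/mol. Right beside it stands a barrier in electronic energy above the complex of the two partners at ωB97M-V/def2-TZVP//B3LYP-D3(BJ)/def2-SVP in the gas phase that comes to 26.2 kcal/mol. On the height itself, the blind forecast of 27.0 kcal/mol for the barrier in electronic energy above the complex of the two partners at B3LYP-D3(BJ)/def2-SVP in the gas phase lies 2.0 kcal/mol over the calculated value and counts as a hit.

I go over the top and stop on the descent. I check the same two bonds there. At 51% of the stretch of the path in which the bonds change the electronic energy at B3LYP-D3(BJ)/def2-SVP in the gas phase is 18.8 kcal/mol above the complex of the two partners, with C4-C6 at 2.04 Å (bond order 0.59), C7-O3 at 1.70 Å (0.61).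

Do the two bonds change together or one after the other? I go to the saddle for this. C4-C6 and C7-O3 are about equally far along at the transition state. I also want the midpoint of each bond's change. C4-C6 is half changed at 44% of the stretch of the path in which the bonds change. C7-O3 is half changed at 45% of that stretch. The blind forecast that C7-O3 would change before C4-C6 along the path stays open: the calculation does not settle it.

One thing remains, the shape of the whole path. The forecast that the path would run in two stages does not hold: along the path the bonds change in one stage.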